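`C/[N+:3]([CH2-:2])=[CH:7]/C.C[C:4]#[C:5]c1ccco1`

Student: What changes in this ring closure when the 2-furyl group on the triple bond gives way to a 3-furyl group?

Tutor: One thing changes: the furan ring carbon that is bonded to C5. The 2-furyl member starts from `CC#Cc1ccco1`, and the 3-furyl member starts from `CC#Cc1ccoc1`. In the 2-furyl member that ring carbon also holds the ring oxygen, while in the 3-furyl member its two ring neighbours are both carbons. The other partner, `[CH2-]/[N+](C)=C\C`, is the same in both.

Now read the reaction as drawn for the 3-furyl member: `C/[N+:3]([CH2-:2])=[CH:7]/C.C[C:4]#[C:5]c1ccoc1>>C[N:3]1[CH2:2][C:5](c2ccoc2)=[C:4](C)[C@@H:7]1C`. The methylene end C2 bonds to C5, and C7 bonds to C4. Two bonds form, C7-C4 and C2-C5, and a five-membered ring closes through N3. The group that was changed stands on C5, an atom that takes on a new bond. C4, the other alkyne carbon, sits next to it and takes on the second new bond.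

That leaves three questions to work through. How high is each barrier? What does each new bond look like at the transition state? Where does each step end?

Begin with the energy convention: here the level is ωB97M-V/def2-TZVP//B3LYP-D3(BJ)/def2-SVP in the gas phase, energies are told in electronic energy and a barrier is measured from the separated molecules, save where something else is named. For this pair, from the 2-furyl member to the 3-furyl member the barrier in electronic energy above the separated molecules at ωB97M-V/def2-TZVP//B3LYP-D3(BJ)/def2-SVP in the gas phase goes up by 2.5 kcal/mol, from 1.7 kcal/mol to 4.2 kcal/mol.

Next come the transition states, and for them one further convention: bond orders are Wiberg bond orders in the IAO basis, at B3LYP-D3(BJ)/def2-SVP. Start at the atom that holds the group, C5, and its new bond, C2-C5, and read each member in turn. C2-C5 at the transition state of the 2-furyl member, 2.57 Å, is longer than C7-C4, 2.50 Å, and C7-C4 at the transition state of the 3-furyl member, 2.40 Å, is shorter than C2-C5, 2.54 Å. Setting the two members beside each other, the two members are about the same in the C2-C5 distance, the share of its change in bond order that C7-C4 has made and the share of its change in bond order that C2-C5 has made, all at the transition state.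

Now step along the triple bond to C4 and its new bond, C7-C4. C7-C4 at the transition state of the 3-furyl member, 2.40 Å, is shorter than that bond at the transition state of the 2-furyl member, 2.50 Å.

How do the two new bonds compare in progress inside the 2-furyl member? C7-C4 and C2-C5 are about equally far along at the transition state of the 2-furyl member.

And where on the path do these saddle points sit? The transition state is early in both members.

Then look at the far end of the path, the finished five-membered ring. The reaction energy in electronic energy between the separate, relaxed molecules of the two sides at ωB97M-V/def2-TZVP//B3LYP-D3(BJ)/def2-SVP in the gas phase for the 2-furyl member, -86.3 kcal/mol, is lower than that for the 3-furyl member, -83.8 kcal/mol.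

Now set a second pair of barriers beside the first pair, and weigh the two for yourself: the barrier in electronic energy above the separated molecules at B3LYP-D3(BJ)/def2-SVP in the gas phase for the 3-furyl member, 1.4 kcal/mol, is higher than that for the 2-furyl member, -1.3 kcal/mol.

Does the barrier in this pair go with the C7-C4 distance at the transition state?

In this pair the lower barrier in electronic energy above the separated molecules at ωB97M-V/def2-TZVP//B3LYP-D3(BJ)/def2-SVP in the gas phase goes with the longer C7-C4 distance at the transition state.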